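Look at what sits on the reacting atoms in `C1COC([C@@H:1]2[N:3]=[CH:5][CH2:2]2)O1>>C1COC(/[CH:1]=[N:3]\[CH:5]=[CH2:2])O1`. C1 carries one hydrogen and a five-membered ring with two oxygen atoms, attached through the carbon that stands between those oxygens. Its neighbours in the four-membered ring are N3 and C2. N3 has no hydrogen and is double-bonded to C5, which carries one hydrogen. C2 is a methylene group, joined to both C5 and C1.

Which bonds have to change to get from left to right? C2-C1 breaks, which opens the four-membered ring. C2-C5 rises to a double bond, N3-C1 rises to a double bond, and C5-N3 drops to a single bond. That leaves you an open chain with the nitrogen in the middle, a methylene end at C2, and the oxygen ring still on C1. None of the bonds of that ring is touched. C1 is drawn as a stereocentre on the left; on the right it is a carbon of a double bond.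

As drawn, from left to right, this step is a four-electron ring opening of a 1-azetine.

Where was the saddle point located? The saddle point and the minima on both sides were optimised at B3LYP-D3(BJ)/def2-SVP, the geometry's own level. Every other level you meet in this case is a single point on those geometries. That leaves you three questions. How high is the barrier at each level? How far does the number differ from level to level? What energy separates the two sides?

Barriers are counted from the reactant at its lowest located minimum; unless something else is named they are given in electronic energy, in the gas phase, at B3LYP-D3(BJ)/def2-SVP.

Take the shifts before the barriers themselves. What does the next level do to the barrier? In electronic energy in the gas phase, the change from B3LYP-D3(BJ)/def2-SVP to PBE0-D3(BJ)/def2-TZVP//B3LYP-D3(BJ)/def2-SVP raises the barrier, counted from the reactant at its lowest located minimum, by 1.2 kcal/mol. And the level after that? In electronic energy in the gas phase, the change from B3LYP-D3(BJ)/def2-SVP to ωB97X-D/6-311+G(d,p)//B3LYP-D3(BJ)/def2-SVP raises the barrier, counted from the reactant at its lowest located minimum, by 3.9 kcal/mol.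

So where do the barriers themselves stand? With the saddle point and the minima on both sides kept as optimised at B3LYP-D3(BJ)/def2-SVP, the barrier in electronic energy above the reactant at its lowest located minimum in the gas phase comes to 35.7 kcal/mol at B3LYP-D3(BJ)/def2-SVP, 36.9 kcal/mol at PBE0-D3(BJ)/def2-TZVP and 39.6 kcal/mol at ωB97X-D/6-311+G(d,p).

What about the energy between the two sides? Left against right, the calculation has a -4.1 kcal/mol reaction energy in electronic energy between the separate, relaxed molecules of the two sides at B3LYP-D3(BJ)/def2-SVP in the gas phase. Next comes a 0.2 kcal/mol reaction energy in electronic energy between the separate, relaxed molecules of the two sides at PBE0-D3(BJ)/def2-TZVP//B3LYP-D3(BJ)/def2-SVP in the gas phase. The line closes with a 0.7 kcal/mol reaction energy in electronic energy between the separate, relaxed molecules of the two sides at ωB97X-D/6-311+G(d,p)//B3LYP-D3(BJ)/def2-SVP in the gas phase.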